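`c1ccc(C[N:3]=[N+:9]=[N-:7])cc1.COC[CH:5]=[CH2:4]`

Five atoms make up the ring in which the bonds change at the saddle point: N3, N9 and N7 of the azide, C4 and C5 of the alkene. The azide is `c1ccc(C[N:3]=[N+:9]=[N-:7])cc1`, with its benzyl group on N3, a formal positive charge on N9 and a formal negative charge on N7. The alkene is `COC[CH:5]=[CH2:4]`, where C4 is the methylene end and C5 bears the methoxymethyl group.

What has to happen for these two molecules to become `COC[C@H:5]1[N:7]=[N:9][N:3](Cc2ccccc2)[CH2:4]1`? N3-C4 forms and N7-C5 forms. The bond C4-C5 drops to a single bond, and so does N3-N9. In the product the benzyl group still stands on N3, the methoxymethyl group still stands on C5, and the formal charges are gone.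

Where do the geometries come from? The saddle point and the minima on both sides of it were optimised at B3LYP-D3(BJ)/def2-SVP, and each other level named below is a single point on those structures.

How high is the barrier there, and what do the other levels make of it? Before any energy the convention must be fixed: the level is B3LYP-D3(BJ)/def2-SVP in the gas phase and the energies are given in electronic energy, unless something else is named; a barrier is counted from the separated molecules. For the approach of the azide to the alkene the calculation finds a barrier in electronic energy above the separated molecules at B3LYP-D3(BJ)/def2-SVP in the gas phase that comes to 10.1 kcal/mol.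

What does the other level with the same basis set give? Its answer is a barrier in electronic energy above the separated molecules at PBE0-D3(BJ)/def2-SVP//B3LYP-D3(BJ)/def2-SVP in the gas phase that comes to 9.9 kcal/mol.

What of the two levels with the other basis set? One of them yields a barrier in electronic energy above the separated molecules at M06-2X/def2-TZVP//B3LYP-D3(BJ)/def2-SVP in the gas phase that comes to 20.5 kcal/mol. The second one arrives at a barrier in electronic energy above the separated molecules at ωB97X-D/def2-TZVP//B3LYP-D3(BJ)/def2-SVP in the gas phase that comes to 19.9 kcal/mol.

How does the product stand against the two separate reactants? At the geometry's own level the ring closure comes with a -33.4 kcal/mol reaction energy in electronic energy between the separate, relaxed molecules of the two sides at B3LYP-D3(BJ)/def2-SVP in the gas phase. The next level returns a -41.0 kcal/mol reaction energy in electronic energy between the separate, relaxed molecules of the two sides at PBE0-D3(BJ)/def2-SVP//B3LYP-D3(BJ)/def2-SVP in the gas phase. Then comes a -30.9 kcal/mol reaction energy in electronic energy between the separate, relaxed molecules of the two sides at M06-2X/def2-TZVP//B3LYP-D3(BJ)/def2-SVP in the gas phase. The fourth value is a -31.9 kcal/mol reaction energy in electronic energy between the separate, relaxed molecules of the two sides at ωB97X-D/def2-TZVP//B3LYP-D3(BJ)/def2-SVP in the gas phase.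

How does each barrier stand against that of the geometry's own level? Taking the levels in the same order, in electronic energy in the gas phase, the change from B3LYP-D3(BJ)/def2-SVP to PBE0-D3(BJ)/def2-SVP//B3LYP-D3(BJ)/def2-SVP moves the barrier, counted from the separated molecules, by 0.2 kcal/mol, which counts as about the same. Next, in electronic energy in the gas phase, the change from B3LYP-D3(BJ)/def2-SVP to M06-2X/def2-TZVP//B3LYP-D3(BJ)/def2-SVP raises the barrier, counted from the separated molecules, by 10.4 kcal/mol. Finally, in electronic energy in the gas phase, the change from B3LYP-D3(BJ)/def2-SVP to ωB97X-D/def2-TZVP//B3LYP-D3(BJ)/def2-SVP raises the barrier, counted from the separated molecules, by 9.8 kcal/mol.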